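Read the step from its structures, `C[C:10]#[N+:6][CH-:3][C:7](C(F)F)=[C:4](C)[CH3:1]>>C/[CH:10]=[N:6]/[CH:3]=[C:7](/C(F)F)[C:4](C)=[CH2:1]`. C10, the carbon that takes up the hydrogen, carries a methyl group and is joined to N6, the positive nitrogen of the drawing. C3, the carbon with the negative formal charge, is joined to N6 and to C7. C7 bears a difluoromethyl group and is drawn double to C4. C4 carries two methyl groups, and one of them, C1, holds the migrating hydrogen H1.

As drawn, from left to right, this step is a [1,6] shift of hydrogen from a methyl group, cis to the dipole on the far carbon of the vinyl group, to the nitrile carbon of a C-vinyl nitrile ylide, giving a 2-azatriene.

Which bonds must change? H1-C10 forms and H1-C1 breaks. C1-C4 rises to a double bond, C7-C3 rises to a double bond, C4-C7 drops to a single bond, and N6-C10 drops from a triple to a double bond.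

Where were the structures of this step found? The saddle point and the minima on both sides were optimised at B3LYP-D3(BJ)/def2-SVP in the gas phase. Every other level here is a single point on those structures. Three questions are then open: what does each other level do to the barrier, how high is the barrier at each level, and what reaction energy does each level give?

Take the shifts of the barrier. For all the energies that now come, unless something else is named, an energy here is an electronic energy at B3LYP-D3(BJ)/def2-SVP in the gas phase and a barrier is counted from the reactant at its lowest located minimum. The first of the other levels keeps the basis set of the geometry's own level and changes the functional. With B3LYP-D3(BJ)/def2-SVP as the reference, PBE0-D3(BJ)/def2-SVP//B3LYP-D3(BJ)/def2-SVP gives a barrier, counted from the reactant at its lowest located minimum, that is 1.5 kcal/mol lower, in electronic energy in the gas phase. The second differs from the geometry's own level in functional and in basis set alike. With B3LYP-D3(BJ)/def2-SVP as the reference, ωB97X-D/def2-TZVP//B3LYP-D3(BJ)/def2-SVP gives a barrier, counted from the reactant at its lowest located minimum, that is 1.7 kcal/mol higher, in electronic energy in the gas phase.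

How high, then, is the barrier itself at each of the three?

Keeping the structures of the saddle point and of the minima on both sides as B3LYP-D3(BJ)/def2-SVP gave them, the barrier in electronic energy above the reactant at its lowest located minimum in the gas phase is 10.1 kcal/mol at B3LYP-D3(BJ)/def2-SVP, 8.6 kcal/mol at PBE0-D3(BJ)/def2-SVP and 11.8 kcal/mol at ωB97X-D/def2-TZVP.

What remains is the energy of the whole step, from the reactant to the product. The geometry's own level gives a -23.3 kcal/mol reaction energy at B3LYP-D3(BJ)/def2-SVP in the gas phase, in electronic energy, between the reactant and the product, each at its lowest located minimum. The first single point gives a -23.1 kcal/mol reaction energy at PBE0-D3(BJ)/def2-SVP//B3LYP-D3(BJ)/def2-SVP in the gas phase, in electronic energy, between the reactant and the product, each at its lowest located minimum. The second gives a -25.7 kcal/mol reaction energy at ωB97X-D/def2-TZVP//B3LYP-D3(BJ)/def2-SVP in the gas phase, in electronic energy, between the reactant and the product, each at its lowest located minimum.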